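In the ketene `CC(C)C[C:2](=[O:10])[CH:1]=[C:8]=[O:7]` the central carbon C8 carries O7 and is bonded to C1, and C1 is bonded to the carbonyl carbon C2, which bears O10 and an isobutyl group. In the alkyne `CO[C:5]#[CH:6]` a methoxy group sits on C5, and the neighbouring alkyne carbon C6 bears a hydrogen. The reaction as drawn is `CC(C)C[C:2](=[O:10])[CH:1]=[C:8]=[O:7].CO[C:5]#[CH:6]>>CO[c:5]1[o:10][c:2](CC(C)C)[cH:1][c:8](=[O:7])[cH:6]1`.

As drawn, from left to right, this step is a [4+2] cycloaddition of an alpha-oxoketene with an alkyne to a 4H-pyran-4-one.

The drawn product holds a six-membered ring. Two bonds form to close it, O10-C5 and C8-C6.

From the structures one would expect C8 to be the most electrophilic site of the ketene. The forecaster reasoned that the methoxy group would push electron density onto C6, and that C5 could bear positive charge once C6 had attacked. C6 should therefore reach for C8 first, and O10 would swing in afterwards to close on C5. The forecaster concluded that the path would run in two stages: an addition that forms the carbon-carbon bond, then a ring closure that forms the carbon-oxygen bond. The forecaster expected an early transition state, since only the carbon-carbon bond should be partly developed there and the oxygen should still stand away from C5. The forecaster reasoned that the barrier would belong to the attack of a strongly nucleophilic carbon on a very electrophilic ketene carbon, and that such an attack should come easily.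

In what follows, energies are given in electronic energy at B3LYP-D3(BJ)/def2-SVP in the gas phase, unless something else is named, and a barrier is counted from the complex of the two partners. Bond orders are Wiberg bond orders in the IAO basis.

Where does the transition state lie? The transition state comes at 18% of the stretch of the path in which the bonds change. C8 and C6 are the atoms to watch there, along with O10 and C5: at 18% of the stretch of the path in which the bonds change the electronic energy at B3LYP-D3(BJ)/def2-SVP in the gas phase is 9.5 kcal/mol above the complex of the two partners, with O10-C5 at 2.63 Å (bond order 0.03), C8-C6 at 2.11 Å (0.30).

For the climb, the calculation gives a 14.9 kcal/mol barrier in electronic energy above the complex of the two partners at ωB97M-V/def2-TZVP//B3LYP-D3(BJ)/def2-SVP in the gas phase. The path itself carries a 9.5 kcal/mol barrier in electronic energy above the complex of the two partners at B3LYP-D3(BJ)/def2-SVP in the gas phase. The blind forecast of 12.0 kcal/mol for the barrier in electronic energy above the complex of the two partners at B3LYP-D3(BJ)/def2-SVP in the gas phase was 2.5 kcal/mol too high. The blind forecast that the transition state would be early holds: the two forming bonds have made 15% of their change in bond order at the transition state, on average: by that measure (under 40% early, over 60% late) it is early; where it lies on the way, in per cent of the stretch, is another measure.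

Which of the two forming bonds changes first? The blind forecast that C8-C6 would change before O10-C5 along the path holds: along the path C8-C6 changes before O10-C5. C8-C6 is half changed at 32% of the stretch of the path in which the bonds change, and O10-C5 is half changed at 70% of that stretch. As for the shape of the path, the blind forecast that the path would run in two stages does not hold: along the path the bonds change in one stage.

O10 and C5 are the atoms to look at next: at 99% of the stretch of the path in which the bonds change the electronic energy at B3LYP-D3(BJ)/def2-SVP in the gas phase is 50.5 kcal/mol below the complex of the two partners, with O10-C5 at 1.45 Å (bond order 0.97), C8-C6 at 1.47 Å (1.07).

The point at 99% of that stretch is not the path's end: its energy stands 17.9 kcal/mol above the minimum at the product end of the path. The step has a reaction energy in electronic energy between the minima at the two ends of the path at B3LYP-D3(BJ)/def2-SVP in the gas phase that comes to -68.4 kcal/mol.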